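How high is the barrier for each of the two ways in which `C=O` can add across the diene `C=C(C)C(=C)C(=O)OC`, and what sets the two transition states apart?

Start with the labelled diene, `COC(=O)[C:2]([C:5](C)=[CH2:3])=[CH2:8]`. Its central atoms are C2 and C5, joined by a single bond. C2 carries the ester group and the methylene end C8. C5 carries the methyl group and the methylene end C3. Formaldehyde, `[CH2:4]=[O:1]`, brings a carbon, C4, and an oxygen, O1, joined by a double bond.

Either end of the diene can meet either end of the carbonyl group, and this gives the fork. Path 1 is `COC(=O)[C:2]([C:5](C)=[CH2:3])=[CH2:8].[CH2:4]=[O:1]>>COC(=O)[C:2]1=[C:5](C)[CH2:3][CH2:4][O:1][CH2:8]1`. In it C3-C4 forms and C8-O1 forms. Path 2 is `COC(=O)[C:2]([C:5](C)=[CH2:3])=[CH2:8].[CH2:4]=[O:1]>>COC(=O)[C:2]1=[C:5](C)[CH2:3][O:1][CH2:4][CH2:8]1`. In it C8-C4 forms and C3-O1 forms. Each product is a six-membered ring holding one oxygen atom. The two products differ in where that oxygen stands: in the first it is bonded to the methylene carbon beside the ester-bearing ring carbon, in the second to the methylene carbon beside the methyl-bearing ring carbon. On both paths C2-C5 rises to a double bond. On both paths C3-C5 drops to a single bond, C2-C8 drops to a single bond and C4-O1 drops to a single bond.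

The forecaster reasoned that the methyl group on C5 would push electron density toward C3 and make it the nucleophilic end of the diene. It reasoned that the ester group on C2 would pull density away from C8 and make it the electron-poor end. The forecaster thought that C4 would be the electrophilic end of formaldehyde and that O1 would be its electron-rich end. The forecaster argued that C3 bonding to C4 and O1 bonding to C8 would be the best electronic match. The forecaster judged that path 2 would invert both pairings and would reach a mismatched, higher transition state. The forecaster expected that the two substituents would cooperate, that path 1 would have the lower barrier, and that a clear gap would separate the two paths.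

The level is ωB97M-V/def2-TZVP//B3LYP-D3(BJ)/def2-SVP in the gas phase and the energies are given in electronic energy, unless something else is named; a barrier is counted from the separated molecules. Now the order of the two barriers. The blind forecast that path 1 would have the lower barrier holds: the barrier in electronic energy above the separated molecules at ωB97M-V/def2-TZVP//B3LYP-D3(BJ)/def2-SVP in the gas phase on path 2, 21.8 kcal/mol, is higher than that on path 1, 17.8 kcal/mol. The blind forecast of 2.5 kcal/mol for the gap by which path 1 would lie below the other, both barriers taken in electronic energy above the separated molecules at ωB97M-V/def2-TZVP//B3LYP-D3(BJ)/def2-SVP in the gas phase, came out 1.5 kcal/mol too small, which counts as a hit.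

What do the two saddle points look like? Bond orders are Wiberg bond orders in the IAO basis, at B3LYP-D3(BJ)/def2-SVP. The first geometry shows 2.08 Å for C3-C4 and 2.05 Å for C8-O1 at the transition state of path 1. In terms of bond order, C3-C4 has covered 43% of the way to its product bond order, and C8-O1 has covered 33% of the way to its product bond order. The second geometry has 2.01 Å for C8-C4 and 2.11 Å for C3-O1 at the transition state of path 2. C8-C4 has covered 47% of the way to its product bond order, and C3-O1 has covered 31% of the way to its product bond order. C8-C4 is further along than C3-O1 at the transition state of path 2. Placed along the reaction coordinate, the transition state is early in both paths.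

On the comparison of the two paths, the barrier in electronic energy above the separated molecules at ωB97M-V/def2-TZVP//B3LYP-D3(BJ)/def2-SVP in the gas phase of path 1 lies 4.0 kcal/mol below that of path 2. Path 1 is favoured over path 2, of the paths computed.

Do the products separate the two paths? The reaction energy in electronic energy between the separate, relaxed molecules of the two sides at ωB97M-V/def2-TZVP//B3LYP-D3(BJ)/def2-SVP in the gas phase on path 2, -36.8 kcal/mol, and that on path 1, -36.1 kcal/mol, are about the same. Last comes the level used for the geometries, where the barrier in electronic energy above the separated molecules at B3LYP-D3(BJ)/def2-SVP in the gas phase on path 2, 15.7 kcal/mol, is higher than that on path 1, 12.3 kcal/mol.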